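`CN(C)C(=O)[C@@H]1C[C@H:1]2[N:6]=[N:5][C@:7]1(C)[N:2]=[N:4]2`

How do I read this step from its structures, and what margin do I keep on a further step like it?

Start with the groups at the reacting atoms. C1 carries one hydrogen and a methylene group, while C7 carries a methyl group and a ring carbon that bears the dimethylamide group. The reaction as drawn is `CN(C)C(=O)[C@@H]1C[C@H:1]2[N:6]=[N:5][C@:7]1(C)[N:2]=[N:4]2>>CN(C)C(=O)[C@@H]1C[CH:1]=[N:6][N:5]=[C:7]1C.[N:4]#[N:2]`.

As drawn, from left to right, this step is a retro-Diels-Alder loss of dinitrogen from the bicyclic adduct of an azine and an alkene.

On the left stands one molecule, `CN(C)C(=O)[C@@H]1C[C@H:1]2[N:6]=[N:5][C@:7]1(C)[N:2]=[N:4]2`, a bicycle with C1 and C7 as its bridgeheads. Three bridges of two atoms each link those bridgeheads: N2 with N4, N5 with N6, and the two carbons of the saturated bridge. On the right stand two molecules. One product, `CC1=NN=CC[C@H]1C(=O)N(C)C`, is a six-membered ring of four carbons and two nitrogens. The other, `[N:4]#[N:2]`, is dinitrogen, built from N2 and N4.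

The two bonds that are gone are C7-N2 and N4-C1, and no new bond joins atoms that were separate. N2-N4 rises to a triple bond. N6-N5 drops to a single bond. C7-N5 rises to a double bond, and C1-N6 rises to a double bond.

The two levels differ in how the energy is computed, not in the structures: the geometries are those of B3LYP-D3(BJ)/def2-SVP; all energies are electronic energies in the gas phase; each reaction energy is taken between the separate, relaxed molecules of the two sides.

This step's reaction energy reads -39.6 kcal/mol at M06-2X/def2-TZVP and -37.5 kcal/mol at ωB97M-V/def2-TZVP: a shift of +2.1 kcal/mol.

In this class, with 538 steps counted, the median shift is +2.1 kcal/mol, with eight of ten between +1.8 kcal/mol and +2.5 kcal/mol; this step is among those counted and lies inside that span.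

With a further step of this class in hand, the estimate of the reaction energy at ωB97M-V/def2-TZVP is the value at M06-2X/def2-TZVP plus 2.1 kcal/mol, allowing 0.4 kcal/mol (how far that span reaches from its median); it is the shift's spread that the margin measures: how near either level comes to the true value is another matter.

Worked on this step, -39.6 kcal/mol plus 2.1 kcal/mol makes -37.5 kcal/mol: the value at ωB97M-V/def2-TZVP, to the tenth.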